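Bonds to make and break, by atom label, in this step: `COC(=O)O[C:5]1=[CH:8][C@H:1](c2ccccc2)[S:2](=O)(=O)[CH2:7]1>>COC(=O)O[C:5](/[CH:8]=[CH:1]/c1ccccc1)=[CH2:7].O=[S:2]=O`. The step drawn here, read from left to right, is a cheletropic loss of sulfur dioxide from a 3-sulfolene to a diene.

C1-S2 and C7-S2 break, and those are the two carbon-sulfur bonds of the ring. Nothing joins a pair of atoms that stood apart on the left, and the remaining changes are in bond multiplicity along the carbon chain. C1-C8 rises to a double bond. C5-C7 rises to a double bond. C8-C5 drops to a single bond.

Left side: one molecule, a five-membered cyclic sulfone with a methyl carbonate group on the ring alkene. Right side: two molecules, an open-chain diene bearing that carbonate and sulfur dioxide, whose sulfur is S2.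

Now the reacting carbons as drawn. C1 is a ring methine carrying the phenyl group, and it is the one stereocentre of the reactant. On the right C1 is an alkene carbon, the stereocentre is gone, and the C1-C8 double bond is drawn trans, with the phenyl group on C1 opposite C5 on C8. C7 is the ring methylene on the left and a terminal methylene end on the right. C5 carries the oxygen of the carbonate, and on the right it is the inner diene carbon next to that methylene end. C8 carries one hydrogen on both sides.

The class is one in which one molecule becomes two; the geometries, the harmonic frequencies and the energies all come from one level, B3LYP-D3(BJ)/def2-SVP in the gas phase; for both reaction energies the reactant side's energy is taken off the product side's: a difference between the separate, relaxed molecules of the two sides; free energies are for ideal gases at 298.15 K, each species at 1 atm. In electronic energy the reaction energy is 3.5 kcal/mol, in free energy -13.2 kcal/mol: this step's correction comes to -16.7 kcal/mol. -14.6 kcal/mol is the entropy term by itself: splitting one molecule into two trades vibration for translation and rotation; beside the entropy term stands -2.1 kcal/mol of zero-point energy and thermal enthalpy. For the 8,144 computed steps of whatever class in which one molecule becomes two, the largest with 24 non-hydrogen atoms, the corrections centre on a median of -15.1 kcal/mol, with four in five between -17.1 kcal/mol and -13.3 kcal/mol; for a similar step of a class not counted here: take 15.1 kcal/mol off its electronic reaction energy; margin 2.0 kcal/mol. The margin is too narrow for some kinds of splitting, though, which take off about 18 kcal/mol. -16.5 kcal/mol is the median correction of 493 counted steps of this one class; four in five of them lie from -17.4 kcal/mol to -15.9 kcal/mol; this step lies inside that range. To estimate the reaction energy in free energy of a further step of this class, take 16.5 kcal/mol off its electronic reaction energy and allow 0.9 kcal/mol, that range's farthest reach from its median; the margins told here describe the correction's spread, not the reaction energy's accuracy. On this step the coarser rule gives -11.6 kcal/mol against -13.2 kcal/mol computed: 1.6 kcal/mol apart, inside the coarser rule's margin of 2.0 kcal/mol. The class's rule, worked likewise: 3.5 kcal/mol less 16.5 kcal/mol gives -13.0 kcal/mol, 0.2 kcal/mol from the computed -13.2 kcal/mol, inside the class's margin of 0.9 kcal/mol; on this step the class's rule is the closer of the two. This step's electronic reaction energy is better taken from ωB97M-V/def2-TZVP, which on the same geometries gives +14.0 kcal/mol.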